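`O=[S@@:8]1[CH2:7][CH:6]=[CH:1][CH2:2][O:3]1>>O=[S:8]=[O:3].[CH2:7]=[CH:6][CH:1]=[CH2:2]`

`O=[S@@:8]1[CH2:7][C:6](F)=[CH:1][CH2:2][O:3]1>>O=[S:8]=[O:3].F[C:6](=[CH2:7])[CH:1]=[CH2:2]`

The two reactions drawn here belong to one class: read from left to right, each is a retro-hetero-Diels-Alder loss of sulfur dioxide from a sultine to a diene.

The same bonds change in both reactions. The hydrogen member and the fluoro member each start from a ring of six atoms, S8, C7, C6, C1, C2 and O3, with a double bond between C6 and C1 and a second oxygen on S8, outside the ring. Two bonds break, C7-S8 and C2-O3, and no new bond joins atoms that were apart. C6-C1 drops to a single bond, while C7-C6, C1-C2 and O3-S8 each rise to a double bond. The products are sulfur dioxide, holding S8 and O3, and a diene running C7, C6, C1, C2. One group is changed: C6 carries a hydrogen in the hydrogen member and a fluorine in the fluoro member. C6 stands on neither breaking bond; it is next to C7, which gives up its bond to S8. The fluorine stays on C6 in the diene.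

Gaps of 1.0 kcal/mol or less are left uncalled; electronic energy and the level B3LYP-D3(BJ)/def2-SVP hold for every barrier here; the energies in both media rest on the geometries optimised in the gas phase; either member's barrier starts from the reactant at its lowest located minimum.

In the gas phase the barrier is 21.5 kcal/mol for the hydrogen member and 19.7 kcal/mol for the fluoro member: the two lie 1.8 kcal/mol apart, and the fluoro member has the lower barrier.

In a conductor-like polarizable continuum model of acetonitrile, the hydrogen member has a barrier of 21.3 kcal/mol and the fluoro member one of 18.8 kcal/mol: the two lie 2.5 kcal/mol apart, and the fluoro member has the lower barrier.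

The barriers move by -0.2 kcal/mol for the hydrogen member and by -0.9 kcal/mol for the fluoro member between the gas phase and the conductor-like model of acetonitrile; the gap between the two, counted as the fluoro member's barrier less the hydrogen member's, changes from -1.8 kcal/mol to -2.5 kcal/mol, by 0.7 kcal/mol.

Across 240 counted pairs of 221 reactions in this class, the same change of medium moves a barrier by 0.5 kcal/mol in the median and a pair's gap by 0.3 kcal/mol, sizes without sign; eight of ten gaps move by 0.7 kcal/mol or less; among the 117 pairs with a called gap in the gas phase the order is the same in the conductor-like model of acetonitrile for 109, the other way round for none and too close to call for 8; this pair is one of those counted.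

Where a further pair of the class comes in, take the gap in the gas phase as the estimate of the gap in the conductor-like model of acetonitrile, usually to within 0.7 kcal/mol; a single barrier moves further, though by less than twice as much: 0.5 kcal/mol in the median against 0.3 kcal/mol; the 0.7 kcal/mol comes from the spread of the gaps' moves and holds nothing of the error of the continuum model.

With 0.7 kcal/mol, the move of this pair's gap lies within the 0.7 kcal/mol that eight of ten keep; the fluoro member has the lower barrier in the gas phase and in the conductor-like model of acetonitrile alike: the order holds.

How often such an estimate holds was counted on some computed cases of the class; for further cases it may hold less often.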